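`CN(C)C(=O)c1cc[c:4]([C:5](=O)[N:9]=[N+:1]=[N-:7])cc1`

Start with what is drawn. A benzene ring carries two groups para to each other: a dimethylamide group, and a carbonyl group whose carbon, C5, is attached to ring carbon C4. Besides its oxygen, C5 bears a chain of three nitrogens, with N9 on the carbon, N1 in the middle with a formal plus charge, and N7 at the end with a formal minus charge.

The reaction as drawn is `CN(C)C(=O)c1cc[c:4]([C:5](=O)[N:9]=[N+:1]=[N-:7])cc1>>CN(C)C(=O)c1cc[c:4]([N:9]=[C:5]=O)cc1.[N:1]#[N:7]`.

Reading across the arrow, two bonds break and one forms: C4-C5 breaks, N9-N1 breaks, and C4-N9 forms. The ring carbon trades a carbon partner for a nitrogen partner. C5-N9 rises to a double bond, and N1 and N7 leave as `N#N`.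

The step drawn here, read from left to right, is a Curtius rearrangement.

How high is the climb over this saddle point? Does the figure stay put when the kind of energy changes? Does it stay put when the geometries are held and the method for the energy changes? And where does the step end?

What follows is electronic energy at ωB97M-V/def2-TZVP on geometries from B3LYP-D3(BJ)/def2-SVP in the gas phase wherever nothing else is named, with each barrier counted from the reactant at its lowest located minimum. On that footing the calculation gives a barrier of 31.8 kcal/mol in electronic energy above the reactant at its lowest located minimum at ωB97M-V/def2-TZVP//B3LYP-D3(BJ)/def2-SVP in the gas phase.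

Anyone planning a reaction asks next which kind of energy a quoted barrier is. With zero-point energy the saddle point has a barrier of 28.5 kcal/mol in electronic energy with zero-point energy above the reactant at its lowest located minimum at ωB97M-V/def2-TZVP//B3LYP-D3(BJ)/def2-SVP in the gas phase. Beside it stands the shift on the geometries' own level: going from electronic energy to electronic energy with zero-point energy at B3LYP-D3(BJ)/def2-SVP in the gas phase lowers the barrier, counted from the reactant at its lowest located minimum, by 3.2 kcal/mol. Enthalpy is the next kind, with a barrier of 29.1 kcal/mol in enthalpy above the reactant at its lowest located minimum at ωB97M-V/def2-TZVP//B3LYP-D3(BJ)/def2-SVP in the gas phase. For free energy with every mode treated as harmonic, the step has a barrier of 26.8 kcal/mol in free energy (harmonic, 1 atm) above the reactant at its lowest located minimum at ωB97M-V/def2-TZVP//B3LYP-D3(BJ)/def2-SVP in the gas phase. Treating the low modes after Grimme, the step has a barrier of 27.6 kcal/mol in free energy (low modes after Grimme, 1 atm) above the reactant at its lowest located minimum at ωB97M-V/def2-TZVP//B3LYP-D3(BJ)/def2-SVP in the gas phase.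

For a dissolved substance, the standard state of a free energy is the fixed reference concentration at which each species is taken to be present. Moving the harmonic free energy to that standard state, the step has a barrier of 26.8 kcal/mol in free energy (harmonic, 1 M) above the reactant at its lowest located minimum at ωB97M-V/def2-TZVP//B3LYP-D3(BJ)/def2-SVP in the gas phase. The low modes after Grimme on that same standard state give a barrier of 27.6 kcal/mol in free energy (low modes after Grimme, 1 M) above the reactant at its lowest located minimum at ωB97M-V/def2-TZVP//B3LYP-D3(BJ)/def2-SVP in the gas phase.

Now keep the structures as they are and change only the method behind the energy. With the saddle point and the minima on both sides kept as optimised at B3LYP-D3(BJ)/def2-SVP, the barrier in electronic energy above the reactant at its lowest located minimum in the gas phase comes to 40.9 kcal/mol at B3LYP-D3(BJ)/def2-SVP, 35.7 kcal/mol at B3LYP-D3(BJ)/6-31G(d), 34.6 kcal/mol at M06-2X/6-311+G(d,p), 37.7 kcal/mol at M06-2X/6-31G(d) and 31.8 kcal/mol at ωB97M-V/def2-TZVP. Staying with the functional of the geometries and changing the basis set, set against B3LYP-D3(BJ)/def2-SVP, B3LYP-D3(BJ)/6-31G(d)//B3LYP-D3(BJ)/def2-SVP lowers the barrier, counted from the reactant at its lowest located minimum, by 5.2 kcal/mol, both in electronic energy in the gas phase. Changing the functional as well, set against B3LYP-D3(BJ)/def2-SVP, M06-2X/6-31G(d)//B3LYP-D3(BJ)/def2-SVP lowers the barrier, counted from the reactant at its lowest located minimum, by 3.2 kcal/mol, both in electronic energy in the gas phase. With that same functional and its other basis set, set against B3LYP-D3(BJ)/def2-SVP, M06-2X/6-311+G(d,p)//B3LYP-D3(BJ)/def2-SVP lowers the barrier, counted from the reactant at its lowest located minimum, by 6.3 kcal/mol, both in electronic energy in the gas phase.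

Where does the step lead?

The step has a -54.8 kcal/mol reaction energy in electronic energy between the minima at the two ends of the path at ωB97M-V/def2-TZVP//B3LYP-D3(BJ)/def2-SVP in the gas phase.

The path shows a -46.6 kcal/mol reaction energy in electronic energy between the minima at the two ends of the path at B3LYP-D3(BJ)/def2-SVP in the gas phase.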